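How high is the barrier here? Turn to the drawing first. `CNC(=O)[N:7]1[CH2:3][CH2:4][CH:2]([NH:5]S(=O)(=O)c2ccc(NC(=O)c3ccccc3C)c3ccccc23)[CH2:1][CH2:6]1` You see a ring of six atoms, and you can walk round it: N7-C3-C4-C2-C1-C6 and back to N7. These are the atoms that move. N7 carries a carbonyl with a methylamino group, which makes a urea, and C2 carries N5, the nitrogen of a sulfonamide. From the sulfonyl group the chain runs on to a naphthalene, which bears an amide of a methylbenzoyl group. No bond forms or breaks: this is a piperidine ring leaving its chair. Where do the numbers come from? The origin of the geometries and energies is OrbMol v2, which is a neural network potential.

The forecaster, seeing only the drawing and the motion, began from a half-chair-like crest where several ring torsions had to eclipse at once, and took the same crest in an unsubstituted saturated carbocycle as the yardstick. A pair of features seemed to cut that cost. The urea carbonyl left N7 nearly planar with its lone pair delocalised, the ring was already flattened at that end, and the torsions about C3-N7 and C6-N7 looked softer than carbon–carbon ones, a cheap hinge with a hydrogen fewer to eclipse. N5 was taken to start axial, pressing on the axial hydrogens of C3 and C6, and leaving the chair would let the sulfonamide swing toward a pseudo-equatorial or isoclinal position, relieving part of that strain and lifting the start toward the crest. Against this, the forecaster weighed the naphthalene sulfonyl group, which had to reorient about C2-N5, disturbing weak contacts with the ring hydrogens and adding a small staggering penalty. The distant aryl amide and methyl urea arm were counted as spectators. On balance the forecaster settled on a barrier moderately below the carbocyclic value.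

What does the calculation find? From the chair the ring goes over to a twist-boat. The chair is the one in which N5 on C2 is axial. A chair with an axial group need not be the lower of the ring's two chairs. Now for the energies. Gas-phase electronic energy is meant, counted from the starting minimum. The path between the two minima carries a barrier of 3.3 kcal/mol. The path was traced from a single starting conformer. And the far end of the path? The end lies at 0.4 kcal/mol against the start, which counts as level. What does the ring do on the way? The ring's puckering amplitude moves from 0.54 Å through 0.57 Å at the saddle point to 0.75 Å. The total of the bond angles around N7 reads 360° in the transition structure, against about 350° in the chair and about 360° in the twist-boat. What stands behind these energies? The potential was fitted to ωB97M-V in def2-TZVPD. Now set the forecast beside the result. The guess for the barrier, 8.5 kcal/mol, was 5.2 kcal/mol too high. One last note on the path. The other chair lies beyond this step and was not calculated.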